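Trace the step `COC(=O)Oc1cccc(-[c:5]2[n:2][s:3][c:6](=O)[o:1]2)c1>>COC(=O)Oc1cccc([C:5]#[N+:2][S-:3])c1.O=[C:6]=[O:1]` from the reactant end to the product end: which bonds change, and how high is the barrier?

The reactant holds a five-membered ring. Its atoms run O1, C5, N2, S3, C6 and back to O1. C5 carries an aryl ring, and the methyl carbonate group stands meta to C5 on that aryl ring. C6 carries a carbonyl oxygen and sits between S3 and O1. N2 sits between C5 and S3. The bonds that break are C5-O1 and S3-C6, so C6 leaves with O1 and its carbonyl oxygen, while the aryl ring stays on C5.

As drawn, from left to right, this step is a loss of carbon dioxide from a 1,3,4-oxathiazol-2-one to a nitrile sulfide.

The forecaster expected the step to be hard because the ring should be stabilized by delocalization and two sigma bonds would have to stretch at once. It reasoned that C5-O1 would break ahead of S3-C6 because the aryl ring could delocalize the developing positive character. Breaking S3-C6 first was thought to be less attractive since it would load negative charge on sulfur and leave an acyl cation on C6. The forecaster concluded that the cleavage would be a single event with no plateau and no hidden intermediate. It expected the transition state to sit roughly midway, neither reactant-like nor product-like.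

What follows is electronic energy at B3LYP-D3(BJ)/def2-SVP in the gas phase wherever nothing else is named, with each barrier counted from the minimum at the reactant end of the path. Throughout, by bond order is meant the Wiberg bond order in the IAO basis, by charge the IAO charge.

The atoms to watch are C5, O1, S3 and C6: 2% into the stretch of the path in which the bonds change, the electronic energy at B3LYP-D3(BJ)/def2-SVP in the gas phase stands at 5.9 kcal/mol above the minimum at the reactant end of the path; C5-O1 is 1.45 Å long (bond order 0.96), S3-C6 is 1.85 Å long (0.97).

Where does the transition state lie? The transition state lies at 49% of the stretch of the path in which the bonds change. As for its character, the blind forecast that the transition state would be central does not hold: the two breaking bonds have made 62% of their change in bond order at the transition state, on average: by that measure (under 40% early, over 60% late) it is late; where it lies on the way, in per cent of the stretch, is another measure.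

How high is the barrier? The calculation gives a 42.0 kcal/mol barrier in electronic energy above the minimum at the reactant end of the path at ωB97M-V/def2-TZVP//B3LYP-D3(BJ)/def2-SVP in the gas phase. Beside it stands a 34.1 kcal/mol barrier in electronic energy above the minimum at the reactant end of the path at B3LYP-D3(BJ)/def2-SVP in the gas phase. The blind forecast of 34.0 kcal/mol for the barrier in electronic energy above the minimum at the reactant end of the path at B3LYP-D3(BJ)/def2-SVP in the gas phase came out 0.1 kcal/mol too low, which counts as a hit.

Do C5-O1 and S3-C6 change together or one after the other? C5-O1 is half changed at 33% of the stretch of the path in which the bonds change, while S3-C6 is half changed at 48% of that stretch. On the sequence, the blind forecast that C5-O1 would change before S3-C6 along the path holds: along the path C5-O1 changes before S3-C6. The forecast that the path would run in one stage holds: the path runs in one stage.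

Now C5-O1 and S3-C6 once more: 97% into the stretch of the path in which the bonds change, the electronic energy at B3LYP-D3(BJ)/def2-SVP in the gas phase stands at 20.1 kcal/mol above the minimum at the reactant end of the path; C5-O1 is 2.46 Å long (bond order 0.02), S3-C6 is 2.69 Å long (0.11). The point at 97% of that stretch is not the path's end: its energy stands 11.4 kcal/mol above the minimum at the product end of the path. The step has a reaction energy of 8.7 kcal/mol in electronic energy between the minima at the two ends of the path at B3LYP-D3(BJ)/def2-SVP in the gas phase.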